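Which bonds are new and which are gone in the step `C[N:2]([C:5](CC#N)=[O:1])[Si:4](C)(C)C>>C/[N:2]=[C:5](\CC#N)[O:1][Si:4](C)(C)C`, and what sits at its reacting atoms? In the reactant, N2 carries a methyl group, the trimethylsilyl group through Si4, and C5. C5 is a carbonyl carbon, double-bonded to O1, and its third neighbour is a methylene group that bears the cyano group. The step drawn here, read from left to right, is a 1,3-shift of a silyl group from nitrogen to oxygen. The molecule on the left is an amide with silicon on its nitrogen, and the molecule on the right is a silyl imidate, an isomer of it. Si4-O1 is the new bond on the product side, and Si4-N2 is gone. N2-C5 rises to a double bond, and C5-O1 drops to a single bond. In the product, O1 links C5 to Si4, and N2 has two neighbours, the methyl carbon and C5. Si4 has four neighbours on each side: three methyl carbons and one further atom, N2 on the left and O1 on the right. Reaction energies are differences between the reactant and the product, each at its lowest located minimum; both levels are run on one set of geometries, from B3LYP-D3(BJ)/def2-SVP; all energies are electronic energies in the gas phase. From B3LYP-D3(BJ)/def2-SVP to B3LYP-D3(BJ)/def2-TZVP this step's reaction energy goes from 4.6 kcal/mol to 2.9 kcal/mol: the reaction energy shifts by -1.7 kcal/mol. Within the class, over 198 counted steps, the median shift is -1.7 kcal/mol and eight of ten fall between -2.3 kcal/mol and -1.5 kcal/mol; this step is among those counted and lies inside that span. On a further step of the class, take 1.7 kcal/mol off its reaction energy at B3LYP-D3(BJ)/def2-SVP to estimate the one at B3LYP-D3(BJ)/def2-TZVP, with a margin of 0.6 kcal/mol, that span's farthest reach from its median; such a margin covers the move from one level to the other and says nothing of the error left at the second. On this step 4.6 kcal/mol less 1.7 kcal/mol gives 2.9 kcal/mol, which is the value computed at B3LYP-D3(BJ)/def2-TZVP to the tenth.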